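Which bonds have to be made and which broken, and between which labelled atoms? Read them off the step as drawn: `C[CH:5]=[N+:2]=[N-:1].FC(F)(F)[N:3]=[CH2:7]>>C[C@H:5]1[N:2]=[N:1][N:3](C(F)(F)F)[CH2:7]1`. The step drawn here, read from left to right, is a 1,3-dipolar cycloaddition of a diazo compound to an imine. You need two new bonds: C5-C7 forms between the two carbons, and N1-N3 forms between the end nitrogen of the diazo unit and the imine nitrogen. And which bonds are gone? As drawn, none breaks: C5-N2 drops to a single bond, and C7-N3 drops to a single bond. Now the molecules. On the left you have diazoethane, a chain of C5, N2 and N1, with a formal positive charge on N2 and a formal negative charge on N1. Its partner is an imine in which C7, a methylene end, is doubly bonded to N3. On the right stands one neutral molecule, a triazoline: a ring of five atoms, running C5, N2, N1, N3, C7, with a double bond between the two nitrogens N2 and N1. What sits at the reacting atoms? C5 carries a methyl group and one hydrogen, C7 carries two hydrogens, and N3 carries a trifluoromethyl group. The product is drawn with one configuration at C5, a stereocentre.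

A reaction energy is the difference between the separate, relaxed molecules of the two sides; the geometries come from B3LYP-D3(BJ)/def2-SVP and stay the same at both levels; electronic energies in the gas phase are used throughout. At M06-2X/def2-TZVP this step's reaction energy is -29.1 kcal/mol; at ωB97M-V/def2-TZVP it is -32.3 kcal/mol; that is a shift of -3.2 kcal/mol. Within the class, over 68 counted steps, the shift has its median at -3.7 kcal/mol; -4.2 kcal/mol to -2.9 kcal/mol holds eight of ten; among those counted, this step lies inside that span. On a further step of the class, the estimate of the reaction energy at ωB97M-V/def2-TZVP is the value at M06-2X/def2-TZVP less 3.7 kcal/mol, allowing 0.8 kcal/mol, as far as that span reaches from the median; the margin tells how well the one level can stand in for the other in this class, not how accurate either is. This step by the rule: -29.1 kcal/mol less 3.7 kcal/mol comes to -32.8 kcal/mol; at ωB97M-V/def2-TZVP the calculation gives -32.3 kcal/mol, 0.5 kcal/mol away, inside the margin.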